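Study note, for later use. Groups at the reacting atoms, as drawn in `C[C@H:9]1[CH:6]=[C:1](Oc2ccccc2)[O:4]1>>C/[CH:9]=[CH:6]/[C:1](Oc1ccccc1)=[O:4]`: a phenoxy group sits on C1 and a methyl group on C9, while C6 carries hydrogen alone. As drawn, from left to right, this step is a four-electron ring opening of a 2H-oxete. The molecule on the left is a four-membered ring of one oxygen and three carbons, with one double bond inside the ring. The molecule on the right has lost the small ring: it is an open-chain phenyl ester, and the phenyl ring is the one ring left on that side. O4-C9 breaks, and this single cut opens the ring. Nothing joins two atoms that were apart on the left; what is new on the product side is double bonds. C6-C9 rises to a double bond, and the methyl group and C1 are drawn trans on it. O4-C1 rises to a double bond as well. O4 is a ring oxygen on the left and the carbonyl oxygen of the ester on the right, and C1 is the carbonyl carbon. C1-C6, the ring double bond of the reactant, drops to a single bond. C9 is drawn as a stereocentre on the left, with its configuration specified; on the right it is an alkene carbon, and that stereocentre is gone. A single level serves throughout, B3LYP-D3(BJ)/def2-SVP in the gas phase, for geometries and harmonic frequencies too; both reaction energies are differences between the reactant and the product, each at its lowest located minimum, product side less reactant side; throughout this class one molecule becomes another. This step's reaction energy: -41.9 kcal/mol in electronic energy, -42.2 kcal/mol with zero-point energy; the correction is -0.3 kcal/mol. Zero-point energy is what vibrations hold even at absolute zero; the number of molecules stays the same, so no free motion is traded for vibration: the correction comes from vibrations that have grown stiffer or softer. For the 14,077 computed steps of whatever class in which one molecule becomes another, the largest with 26 non-hydrogen atoms, 0.0 kcal/mol is the median correction, and from -0.9 kcal/mol to +1.8 kcal/mol lie four in five; where no class is known, nothing is added to the electronic reaction energy; keep a margin of 1.8 kcal/mol. Counting this class alone, 319 steps give a median correction of -0.5 kcal/mol, four in five between -0.9 kcal/mol and -0.2 kcal/mol; this step lies inside that range. To estimate the reaction energy with zero-point energy of a further step of this class, take 0.5 kcal/mol off its electronic reaction energy and allow 0.4 kcal/mol (how far that range reaches from its median); the margins told here describe the correction's spread, not the reaction energy's accuracy. This step by the coarser rule: -41.9 kcal/mol unchanged, against -42.2 kcal/mol from the calculation, a gap of 0.3 kcal/mol, inside that rule's margin of 1.8 kcal/mol. The class's rule yields -41.9 kcal/mol less 0.5 kcal/mol, that is -42.4 kcal/mol, and leaves 0.2 kcal/mol to the computed -42.2 kcal/mol: inside the class's margin of 0.4 kcal/mol; of the two the class's rule lands nearer.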